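`COCC(COC)[S@@H+:1][SiH2-:4]>>COCC(COC)[S:1][SiH3:4]`

`CCC(CC)[S@@H+:1][SiH2-:4]>>CCC(CC)[S:1][SiH3:4]`

The pair shown is made of two reactions of a single class: each time, from left to right as drawn, a shift of a hydrogen from sulfur to silicon in the Lewis adduct of a silylene with a single thiol molecule, the second half of the insertion into the S-H bond, computed in the gas phase.

The methoxymethyl member and the ethyl member share one reacting core: sulfur S1, silicon Si4 and hydrogen H1, with S1 bonded to a carbon that carries two identical groups. On the left-hand side of each reaction, S1 bears H1 and a formal positive charge and is bonded to Si4, which bears two hydrogens and a formal negative charge. On the right-hand side stands a neutral molecule: S1 has no hydrogen and no formal charge, and Si4 carries three hydrogens, one of them the former H1. The new bond is Si4-H1; S1-H1 is lost. The two groups are methoxymethyl in the methoxymethyl member and ethyl in the ethyl member. On both sides of each reaction they sit on the carbon next to S1, and each methoxymethyl oxygen stands further off, with two carbons between it and S1.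

Right-hand side less left-hand side, taken between the reactant and the product, each at its lowest located minimum: that is either member's reaction energy; only the medium changes; the reaction energies stay electronic and at B3LYP-D3(BJ)/def2-SVP; reaction energies are ranked with their signs, the more negative being the lower, and not ranked at 1.0 kcal/mol or less apart; structures are not part of the comparison: reactants and products are the gas-phase ones in both media.

Taken in the gas phase, the reaction energy is -44.0 kcal/mol in the methoxymethyl member's case and -42.8 kcal/mol in the ethyl member's; the difference comes to 1.2 kcal/mol, and the lower value belongs to the methoxymethyl member.

The methoxymethyl member has a reaction energy of -41.4 kcal/mol in a conductor-like polarizable continuum model of acetonitrile, the ethyl member one of -38.2 kcal/mol; the methoxymethyl member's reaction energy is the lower of the two, by 3.2 kcal/mol.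

The ethyl member's reaction energy less the methoxymethyl member's equals the energy of an exchange on paper, in which the ethyl member's reaction runs forwards and the methoxymethyl member's backwards.

The step from the gas phase to the conductor-like model of acetonitrile changes the reaction energy of the methoxymethyl member by +2.6 kcal/mol and that of the ethyl member by +4.6 kcal/mol; the difference between the two changes by 2.0 kcal/mol, from +1.2 kcal/mol to +3.2 kcal/mol.

In this class, where 123 pairs of 117 reactions are counted, by size, reaction energies shift by 4.3 kcal/mol in the median and differences change by 0.5 kcal/mol; eight in ten differences change by no more than 0.9 kcal/mol; a lower member is named in the gas phase in 60 pairs; in the conductor-like model of acetonitrile that member stays lower in 38, gives way in none, and the call is too close in 22; the pairs counted for the class include this pair.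

On a further pair from this class, estimate the difference in the conductor-like model of acetonitrile by the one in the gas phase; eight times out of ten the two lie within 0.9 kcal/mol; in 38 of the 60 ranked pairs the lower member stays the same; for a single reaction energy the median shift is 4.3 kcal/mol: at least twice a difference's 0.5 kcal/mol; the accuracy of the continuum model is not what these counts test.

For this pair the rule is off by 2.0 kcal/mol, a miss outside the 0.9 kcal/mol that covers eight pairs in ten; the methoxymethyl member stays the lower member, in the gas phase and in the conductor-like model of acetonitrile.

How often such an estimate holds was counted on some computed cases of the class; for further cases it may hold less often.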